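`CC(=O)O[C@H]1C[C@H:8]2[N:5]=[N:2][C@@H:1]1[CH:3]=[N:6]2>>CC(=O)O[C@H]1C[CH:8]=[N:6][CH:3]=[CH:1]1.[N:2]#[N:5]`

`C1C[C@H:8]2[N:5]=[N:2][C@@H:1]1[CH:3]=[N:6]2>>C1C[CH:8]=[N:6][CH:3]=[CH:1]1.[N:2]#[N:5]`

Read from left to right, both reactions drawn here are of one class: each is a retro-Diels-Alder loss of dinitrogen from the bridged adduct of an azine and an alkene or allene.

The one change between the two structures: the acetoxy member carries an acetoxy group on an unlabelled ring carbon, and the hydrogen member carries a hydrogen atom in that place. The rest of the drawing is identical. Each reactant is a bridged bicyclic system with bridgeheads C1 and C8. Three bridges of two atoms each run between them: N2 and N5, doubly bonded to each other; C3 and N6, also doubly bonded; and two unlabelled carbons, the one with the varied group bonded to C1 and a methylene bonded to C8. In both members C1-N2 breaks and N5-C8 breaks, and no new bond forms between separate atoms. N2-N5 rises to a triple bond. C1-C3 rises to a double bond, C8-N6 rises to a double bond, and N6-C3 drops to a single bond. The carbon with the varied group is bonded directly to C1, an atom that loses a bond, and none of its own bonds changes, which puts the group next to a reacting atom. The products are dinitrogen and a six-membered ring with one nitrogen atom; in the acetoxy member that ring keeps its acetoxy group.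

Gaps of 1.0 kcal/mol or less are left uncalled; the zero of both barriers is the reactant at its lowest located minimum; the kind of energy and the level stay the same throughout: electronic energy, at B3LYP-D3(BJ)/def2-SVP; the geometries come from the gas phase for both media.

For the acetoxy member the barrier in the gas phase is 6.9 kcal/mol, for the hydrogen member it is 7.7 kcal/mol; the gap, 0.8 kcal/mol, is too close to call.

In a conductor-like polarizable continuum model of acetonitrile the barrier is 8.5 kcal/mol for the acetoxy member and 9.7 kcal/mol for the hydrogen member; between the two lies a gap of 1.2 kcal/mol, the acetoxy member being the lower.

The change from the gas phase to the conductor-like model of acetonitrile moves the acetoxy member's barrier by +1.6 kcal/mol and the hydrogen member's by +2.0 kcal/mol; the gap, the hydrogen member's barrier less the acetoxy member's, goes from +0.8 kcal/mol to +1.2 kcal/mol: a move of 0.4 kcal/mol.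

Over 416 counted pairs, made of 385 reactions of this class, 1.7 kcal/mol is the median size of a barrier's move and 0.1 kcal/mol that of a gap's; eight of ten gaps move by 0.3 kcal/mol or less; the order that is called in the gas phase, in 71 pairs, stands in the conductor-like model of acetonitrile in 44, is turned round in none and is too close to call in 27; this pair is one of those counted.

With a further pair of the class in view, the gap in the conductor-like model of acetonitrile is estimated as the gap in the gas phase, plus or minus 0.3 kcal/mol in eight cases of ten; against a gap's 0.1 kcal/mol, a barrier's own median move is 1.7 kcal/mol: twice as much or more; how true the continuum model is lies outside these numbers.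

For this pair the gap's move is 0.4 kcal/mol: beyond the 0.3 kcal/mol that covers eight cases of ten; the order of the two is too close to call in the gas phase and called in the conductor-like model of acetonitrile, with the acetoxy member the lower.

How often such an estimate holds was counted on some computed cases of the class; for further cases it may hold less often.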